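Let me read the drawing. The propyl member is `CCC[C:4]([C-:6](C#N)[N+:1](C(C)C)=[CH2:5])=[O:7]>>CCC[C:4]1=[C:6](C#N)[N:1](C(C)C)[CH2:5][O:7]1`. The isopropyl member starts from `[CH2:5]=[N+:1]([C-:6](C#N)[C:4](=[O:7])C(C)C)C(C)C`. I take the atoms one at a time. C5 is a methylene end, doubly bonded to N1. N1 carries the positive formal charge and an isopropyl group, in both members. C6 carries the negative formal charge and the cyano group, and it links N1 to C4. C4 is the carbonyl carbon, with O7 as its oxygen.

One bond is drawn as new: C5-O7 forms. In the drawing, N1-C5 drops to a single bond. C4-O7 drops to a single bond. C6-C4 rises to a double bond. The product `CCC[C:4]1=[C:6](C#N)[N:1](C(C)C)[CH2:5][O:7]1` holds a five-membered ring. Walking round it, I pass O7, C4, C6, N1 and C5.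

Now the one change. It sits on C4. Both groups there hold three carbons. The propyl group reaches C4 through a methylene carbon. The isopropyl group reaches C4 through a carbon that bears two methyl groups. C4 keeps its neighbours in the step, and it is bonded to O7, one end of the new bond. The varied group therefore stands next to a reacting end, on neither end itself.

I have three questions. How high is the barrier in each member? What charge sits on the two ends of the new bond at the saddle point? Where does each step end?

I take the barrier now. The level is ωB97M-V/def2-TZVP//B3LYP-D3(BJ)/def2-SVP in the gas phase, the energies are given in electronic energy and a barrier is counted from the reactant at its lowest located minimum, unless something else is named. The change in the group on C4 comes to this: going from the propyl member to the isopropyl member raises the barrier in electronic energy above the reactant at its lowest located minimum at ωB97M-V/def2-TZVP//B3LYP-D3(BJ)/def2-SVP in the gas phase by 1.7 kcal/mol, from 5.4 kcal/mol to 7.1 kcal/mol.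

Next, the two saddle points, side by side. The ends of the new bond are C5 and O7, and I look at their charges. The bond orders are of Wiberg's kind, in the IAO basis and the charges are IAO charges, at B3LYP-D3(BJ)/def2-SVP. The two members are about the same in the charge on C5 and the charge on O7, all at the transition state. Where on the path do the two saddle points stand? The transition state is early in both members.

Now the end of the path, with the ring closed. The reaction energy in electronic energy between the reactant and the product, each at its lowest located minimum at ωB97M-V/def2-TZVP//B3LYP-D3(BJ)/def2-SVP in the gas phase for the propyl member, -11.1 kcal/mol, is lower than that for the isopropyl member, -9.1 kcal/mol.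

One last look at the two barriers, this time from the calculation that produced the geometries. The barrier in electronic energy above the reactant at its lowest located minimum at B3LYP-D3(BJ)/def2-SVP in the gas phase for the propyl member, 7.1 kcal/mol, is lower than that for the isopropyl member, 8.5 kcal/mol.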